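How far along its path does the saddle point of this step lie, and does the step go with the others of its class?

Let us take it slowly and start at the reactant end of the path, where no bond has started to change yet. The whole step, with its reacting atoms labelled, is `C=CC(=O)[C@@H]1C[C@H:8]2[N:5]=[N:4][C@@H:2]1[CH:6]=[N:7]2>>C=CC(=O)[C@@H]1C[CH:8]=[N:7][CH:6]=[CH:2]1.[N:4]#[N:5]`. The step drawn here, read from left to right, is a retro-Diels-Alder loss of dinitrogen from the bicyclic adduct of an azine and an alkene.

Look at the reactant as a cage. C2 and C8 are the two bridgeheads, and each carries one hydrogen. Three bridges of two atoms each run between them. The first bridge is the pair N4 and N5, joined by a double bond, with N4 attached to C2 and N5 attached to C8. The second is the pair C6 and N7, also joined by a double bond, with C6 attached to C2 and N7 attached to C8. The third is a pair of carbons: a ring carbon attached to C2 and a methylene carbon attached to C8. Any two bridges, taken with C2 and C8, make a six-membered ring.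

Now for what the step bears at its reacting atoms. The ring carbon next to C2 carries the one substituent of the cage, a ketone whose carbonyl carbon also bears a vinyl group. The neighbour of C8 in that bridge is the plain methylene carbon. C6 bears a hydrogen, and N7 bears nothing beyond its ring bonds.

Next, the bonds. Two bonds break: C2-N4 and N5-C8. No new pair of atoms becomes bonded, and the rest is a reshuffling of bond orders along what stays connected. N4-N5 rises to a triple bond, and that pair leaves as dinitrogen. C2-C6 rises to a double bond. C8-N7 rises to a double bond. N7-C6 drops to a single bond.

What remains is one six-membered ring with a single nitrogen in it. Going round, it holds C2, C6, N7, C8, the methylene carbon and the carbon with the ketone. C2 and C8 each go from four neighbours to three. The ketone and its vinyl group are drawn alike at both ends of the path, on the same ring carbon, which now stands next to the double bond at C2.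

Counted from the minimum at the reactant end of the path, the energies are electronic, at B3LYP-D3(BJ)/def2-SVP in the gas phase; how far a bond has come is measured by the share made of its change in Wiberg bond order from end to end of the path. The barrier comes to 7.3 kcal/mol, the reaction energy to -32.9 kcal/mol. At the saddle point C2-N4 measures 1.86 Å (bond order 0.56) and N5-C8 measures 1.78 Å (bond order 0.60). 38%: so far, on the mean, the two breaking bonds have come at the saddle point; over 376 steps of the class, computed alike, the median is 39%, and the middle eight tenths run from 36% to 42%: this step lies inside that span. Up to a reaction energy of -35.3 kcal/mol, their median, these steps make up the more downhill half, with saddle points at a median of 38%; the other half at 39%: within a point of each other: in this class the two halves do not part; this step is of the less downhill half. Three classes, computed alike and ordered by their median reaction energies, each with that median and, behind it, the median of how far the bonds have come at its saddle points: this step's class, 376 steps: -35.3 kcal/mol, 39%; a propargyl Claisen-type [3,3]-sigmatropic rearrangement to an allene, 206 steps: -23.6 kcal/mol, 39%; a cheletropic loss of sulfur dioxide from a 2,7-dihydrothiepine 1,1-dioxide to a hexa-1,3,5-triene whose middle double bond is cis along the chain, 106 steps: +12.3 kcal/mol, 64%. Eight of ten or more of the steps of this step's class keep within 3 points of its median; allow for as much on a next step of the class. At the more reliable ωB97M-V/def2-TZVP the median reaction energy for the cheletropic loss of sulfur dioxide from a 2,7-dihydrothiepine 1,1-dioxide to a hexa-1,3,5-triene whose middle double bond is cis along the chain would be about +22 kcal/mol in place of +12.3 kcal/mol.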